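The bonds to make and to break, named by their atom labels, start from this drawing: `CC/[CH:5]=[N+:9](\C)[CH2-:3].C[C:2]#[C:1]Br>>CC[C@H:5]1[N:9](C)[CH2:3][C:2](C)=[C:1]1Br`. The step drawn here, read from left to right, is a 1,3-dipolar cycloaddition of an azomethine ylide to an alkyne.

On the left stand two molecules. In the ylide, C5 is double-bonded to N9, and N9 is single-bonded to C3. N9 carries a formal plus charge and C3, a methylene end, carries a formal minus charge. N9 also bears a methyl group, while C5 bears an ethyl group and one hydrogen. The alkyne is a three-carbon chain: C1 and C2 are joined by a triple bond, C1 bears the bromine, and C2 bears a methyl group. The new bonds are C5-C1 and C3-C2, two in all. No bond is lost outright. C5-N9 drops to a single bond, and C1-C2 drops to a double bond. On the right stands one neutral molecule with a five-membered ring that holds one nitrogen. Its ring runs C5, N9, C3, C2, C1 and back to C5. The formal charges on N9 and C3 are gone. C5 now has four different neighbours, namely hydrogen, the ethyl group, N9 and C1, and it is drawn with one defined configuration.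

Reaction energies are differences between the separate, relaxed molecules of the two sides; electronic energies in the gas phase are used throughout; the geometries come from B3LYP-D3(BJ)/def2-SVP and stay the same at both levels. This step's reaction energy is -97.2 kcal/mol at B3LYP-D3(BJ)/def2-SVP and -100.2 kcal/mol at ωB97M-V/def2-TZVP; that is a shift of -3.0 kcal/mol. Over 482 counted steps of this class, the median shift is -3.8 kcal/mol, with eight of ten between -5.5 kcal/mol and -1.4 kcal/mol; this step, one of those counted, lies inside that span. With a further step of this class in hand, the reaction energy at ωB97M-V/def2-TZVP is estimated as the one at B3LYP-D3(BJ)/def2-SVP less 3.8 kcal/mol, give or take 2.4 kcal/mol (how far that span reaches from its median); what the margin covers is the shift's spread among the counted steps, not the error of either level. For this step the rule yields -97.2 kcal/mol less 3.8 kcal/mol, that is -101.0 kcal/mol; the value computed at ωB97M-V/def2-TZVP is -100.2 kcal/mol; the two values lie 0.8 kcal/mol apart, inside the margin.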